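In `O=[N+]([O-])c1ccc([C:6]2=[CH:3][CH2:9][CH:5]=[CH:7][CH2:4]2)cc1>>O=[N+]([O-])c1ccc(-[c:6]2[cH:3][cH:9][cH:5][cH:7][cH:4]2)cc1.[H][H]`, the bond to be made is H9-H4, and the bonds to be broken are H9-C9 and C4-H4. The step drawn here, read from left to right, is a loss of dihydrogen from a cyclohexa-1,4-diene to an arene. The reactant holds a six-membered carbon ring, and going round it the atoms run C6, C3, C9, C5, C7, C4 and back to C6. Two double bonds stand in this ring, C3-C6 and C5-C7. Between them lie the two saturated ring carbons, C9 and C4, which face each other across the ring. Each of these carries two hydrogens: C9 bears H9 and one unnamed hydrogen, and C4 bears H4 and one unnamed hydrogen. C3, C5 and C7 carry one hydrogen each. C6 carries no hydrogen; its substituent is a phenyl ring, joined through a single bond, with a nitro group at the para position, drawn with a positive nitrogen and a negative oxygen. C4 is a direct neighbour of C6, whereas C3 stands between C9 and C6. Two bonds to hydrogen break and one bond between hydrogens forms, and the leaving pair H9 and H4 makes up the dihydrogen product. Within the ring, C9-C3, C9-C5, C4-C6 and C4-C7 gain double-bond character, while C3-C6 and C5-C7 lose double-bond character. What is new in the organic product is a benzene ring in place of the diene ring, with C9 and C4 now bearing one hydrogen each and the nitrophenyl substituent on C6. Geometries from B3LYP-D3(BJ)/def2-SVP; on them electronic energies in the gas phase, barriers from the reactant at its lowest located minimum. This step's barrier is 48.5 kcal/mol at B3LYP/def2-SVP and 46.2 kcal/mol at B3LYP-D3(BJ)/def2-SVP: it moves by -2.3 kcal/mol. Of its class 73 steps are computed alike: for them that move has a median of -2.3 kcal/mol, and eight of ten lie between -2.5 kcal/mol and -1.8 kcal/mol: this step lies inside that span. A next step of this class computed alike: its barrier at B3LYP/def2-SVP plus the class's median, give or take 0.5 kcal/mol, is what to expect at B3LYP-D3(BJ)/def2-SVP: it held in eight of ten or more of these steps. For this step the sum is 46.2 kcal/mol and the barrier at B3LYP-D3(BJ)/def2-SVP 46.2 kcal/mol: 0.0 kcal/mol apart, within the allowance.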